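In the step `C[C:3]#[N+:2][CH-:6]/[C:5](C)=[N:1]/c1ccc(C(F)(F)F)cc1>>C[c:3]1[n:2][cH:6][c:5](C)[n:1]1-c1ccc(C(F)(F)F)cc1`, methyl groups sit on C3 and C5, and N1 carries a phenyl ring with a trifluoromethyl group para to N1. As drawn, from left to right, this step is a ring closure of a C-imidoyl nitrile ylide to an imidazole. In the reactant, C3 is joined by a triple bond to N2, and N2 bears the formal positive charge. N2 is joined by a single bond to C6, which bears the formal negative charge and one hydrogen. A single bond links C6 to C5, and a double bond links C5 to N1. The open chain of reacting atoms has C3 at one end and N1 at the other. C3-N1 forms between these two ends. The product is an imidazole, a five-membered ring of C3, N2, C6, C5 and N1, and it is drawn with no formal charges. No bond breaks in this step. In a Kekulé drawing of the product, C5-N1 drops to a single bond and C6-C5 rises to a double bond. The same drawing has C3-N2 as a double bond, where the reactant has a triple bond. C3 has three neighbours in the product, namely the methyl carbon, N2 and N1, where the reactant gives it two. N1 is bonded to three carbons in the product: C3, C5 and the ipso carbon of the phenyl ring. A barrier is counted from the reactant at its lowest located minimum; the level is B3LYP-D3(BJ)/def2-SVP throughout, and the kind of energy is electronic; the geometries are those optimised in the gas phase, and a solvent model enters by single-point energies on them. The barrier of this step is 1.2 kcal/mol in the gas phase, 2.3 kcal/mol in a conductor-like polarizable continuum model of acetonitrile: the change of medium shifts the barrier by +1.1 kcal/mol. Among the steps counted for the class, 64 in all, the median of the shifts is +0.9 kcal/mol, and +0.4 kcal/mol to +1.3 kcal/mol is the span of eight in ten; this step belongs to those counted and lies within that span. As for a further step of this class, add 0.9 kcal/mol to its barrier in the gas phase to estimate the one in the conductor-like model of acetonitrile, plus or minus 0.5 kcal/mol, the span's greatest distance from the median; the margin is as wide as the shift scatters in the class and says nothing of a model's accuracy; at 0.5 kcal/mol the margin is over half of the median's 0.9 kcal/mol: the rule says which way the barrier shifts rather than how far. With this step's own numbers the rule reads 1.2 kcal/mol plus 0.9 kcal/mol, or 2.1 kcal/mol; the calculation in the conductor-like model of acetonitrile gives 2.3 kcal/mol, a distance of 0.2 kcal/mol, inside the margin; with nothing added the gap would be 1.1 kcal/mol.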